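`[CH:5]#[N+:6][S-:8].C[C:9](c1ncco1)=[O:4]`

Both reactions start from the same ketone, `C[C:9](=[O:4])c1ncco1`, whose carbonyl carbon C9 carries a methyl group and an oxazole ring and whose carbonyl oxygen is O4. Both also bring the same three-atom chain of carbon, nitrogen and sulfur, with a formal plus on N6 and a formal minus on S8. Drawn with labels, the hydrogen member runs `[CH:5]#[N+:6][S-:8].C[C:9](c1ncco1)=[O:4]>>C[C@:9]1(c2ncco2)[S:8][N:6]=[CH:5][O:4]1`. C5-O4 forms and S8-C9 forms in the same step, and a ring closes through C9, S8, N6, C5 and O4.

What differs between the two? Only the group on C5. The partner of the ketone is `[CH:5]#[N+:6][S-:8]` in the hydrogen member and `C[C:5]#[N+:6][S-:8]` in the methyl member. C5 is itself a reacting atom: it gains a bond to O4. The change therefore sits on an atom that gains a bond, with N6 between it and S8.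

How high is the barrier in each member? What follows is electronic energy at ωB97M-V/def2-TZVP on geometries from B3LYP-D3(BJ)/def2-SVP in the gas phase wherever nothing else is named, with each barrier counted from the separated molecules. For this step, going from the hydrogen member to the methyl member lowers the barrier in electronic energy above the separated molecules at ωB97M-V/def2-TZVP//B3LYP-D3(BJ)/def2-SVP in the gas phase by 2.9 kcal/mol, from 7.1 kcal/mol to 4.2 kcal/mol.

Does the change show at C5-O4, at S8-C9, or at both? By bond order is meant the Wiberg bond order in the IAO basis, at B3LYP-D3(BJ)/def2-SVP. The group stands on C5. The next bond to ask about is C5-O4. Within the hydrogen member, at the transition state of the hydrogen member, C5-O4 and S8-C9 are about equally far along. Setting the two members side by side, the two members are about the same in the mean share of their change in bond order that the two forming bonds have made, the share of its change in bond order that C5-O4 has made and the synchronicity, all at the transition state.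

That leaves the other end of the chain, where S8 meets the carbonyl carbon. How far has this bond come in each member? The share of its change in bond order that S8-C9 has made at the transition state of the methyl member, 35%, is larger than that at the transition state of the hydrogen member, 29%.

Where on the path do the two saddle points stand? The transition state is early in both members.

Where does the step end? The products are `C[C@@:9]1(c2ncco2)[O:4][CH:5]=[N:6][S:8]1` for hydrogen and `C[C:5]1=[N:6][S:8][C@@:9](C)(c2ncco2)[O:4]1` for methyl, and in both O4-C9 drops to a single bond and C5-N6 drops from a triple to a double bond. For the whole step, the reaction energy in electronic energy between the separate, relaxed molecules of the two sides at ωB97M-V/def2-TZVP//B3LYP-D3(BJ)/def2-SVP in the gas phase for the hydrogen member, -38.7 kcal/mol, is lower than that for the methyl member, -37.5 kcal/mol.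

How do the two barriers look by the method that made the geometries? The barrier in electronic energy above the separated molecules at B3LYP-D3(BJ)/def2-SVP in the gas phase for the methyl member, 0.8 kcal/mol, is lower than that for the hydrogen member, 3.0 kcal/mol.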